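`CC(=O)N[CH2:2][CH2:9][Se@@:5](C)=[O:4]>>CC(=O)N[CH:2]=[CH2:9].C[Se:5][OH:4]`

`Cc1ccc([CH2:2][CH2:9][Se@@:5](C)=[O:4])cc1>>Cc1ccc([CH:2]=[CH2:9])cc1.C[Se:5][OH:4]`

Taken from left to right as drawn, each of the two reactions is a selenoxide syn elimination.

One group is swapped between the two drawings and nothing else: the acetamido member has an acetamido group where the 4-methylphenyl member has a 4-methylphenyl group. It is attached through its nitrogen in the acetamido member and through a ring carbon in the 4-methylphenyl member. On both sides of each reaction that group sits on C2, right on an atom whose bonds change.

Left-hand side, each member: a single molecule, a selenoxide. C2 carries H2 and is bonded to C9, and C9 is bonded to Se5, which also holds a methyl group and a double bond to O4. Right-hand side, each member: two molecules. One is the alkene of C2 and C9. The other, identical in both reactions, holds Se5, its methyl group, O4 and H2.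

Bonds, the same for both members: H2-O4 forms. C2-C9 rises to a double bond. H2-C2 breaks, and C9-Se5 breaks. The selenium-oxygen link is drawn double on the left and single on the right.

Reaction energies are ranked with their signs, the more negative being the lower, and not ranked at 1.0 kcal/mol or less apart; one definition serves both members: right-hand side less left-hand side, taken between the separate, relaxed molecules of the two sides; the reaction energies compared are electronic ones, from the single level B3LYP-D3(BJ)/def2-SVP; the structures of reactants and products were optimised once, in the gas phase, and both media use them.

In the gas phase the reaction energy of the acetamido member is 0.1 kcal/mol and that of the 4-methylphenyl member 2.1 kcal/mol: a difference of 2.0 kcal/mol, and the acetamido member lies lower.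

The acetamido member's reaction energy in a conductor-like polarizable continuum model of acetonitrile amounts to 0.4 kcal/mol, the 4-methylphenyl member's to 2.7 kcal/mol: a difference of 2.3 kcal/mol, and the acetamido member lies lower.

Subtracting the acetamido member's reaction energy from the 4-methylphenyl member's gives the energy of a formal exchange: the 4-methylphenyl member's reaction forwards, the acetamido member's backwards.

The shifts from the gas phase to the conductor-like model of acetonitrile are +0.3 kcal/mol (the acetamido member) and +0.6 kcal/mol (the 4-methylphenyl member); the difference between the two changes by 0.3 kcal/mol, from +2.0 kcal/mol to +2.3 kcal/mol.

From 71 reactions of this class 67 pairs were formed and counted: a reaction energy shifts by 1.1 kcal/mol in the median, a difference by 1.1 kcal/mol (sizes only); eight in ten differences change by 1.7 kcal/mol at most; a lower member can be named in the gas phase in 49 pairs: in the conductor-like model of acetonitrile the same member is lower in 40, the other in none, and the call is too close in 9; this pair is one of the pairs counted for the class.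

If a pair is a new one of this class, take the difference in the conductor-like model of acetonitrile to be its value in the gas phase: within 1.7 kcal/mol of that value eight times out of ten; of the 49 ranked pairs the ranking survives in 40; single reaction energies are shifted no more than differences in this class: 1.1 kcal/mol against 1.1 kcal/mol in the median; agreement between the two settings is counted; the accuracy of the continuum model is a separate matter.

This pair: a change of 0.3 kcal/mol in the difference, within the 1.7 kcal/mol that covers eight pairs in ten; the ranking is the same both times: the acetamido member lies lower in the gas phase and in the conductor-like model of acetonitrile.

How often such an estimate holds was counted on some computed cases of the class; for further cases it may hold less often.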